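What becomes of this ring with a fluorine and a methyl group on it, and how high is its barrier?

Let us start from the drawing and read off the groups on and beside the reacting atoms: `C[C:7]1=[C:2](F)[CH2:5][S:3](=O)(=O)[CH2:1]1>>C[C:7]([C:2](F)=[CH2:5])=[CH2:1].O=[S:3]=O`. The left-hand side is a ring of five atoms, four carbons and one sulfur. S3 carries two oxygens, each drawn with a double bond, and these stay on it through the reaction. S3 is also bonded to two methylene carbons, C1 and C5. C5 is attached to C2, which bears the fluorine. C1 is attached to C7, which bears the methyl group. C2 and C7 are joined by the one carbon-carbon double bond of the ring. The two halves of the ring therefore differ: one methylene carbon has the fluorine-bearing carbon beside it, and the other has the methyl-bearing carbon.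

Now go through the right-hand side atom by atom. S3 appears there with its two oxygens alone, as sulfur dioxide, bonded to neither C1 nor C5. C5-S3 breaks, and C1-S3 breaks in the same step. The four carbons C5, C2, C7 and C1 remain as an open chain. C5-C2 rises to a double bond, and C7-C1 rises to a double bond. C2-C7, the double bond of the ring, drops to a single bond. The product is the diene `[CH2:1]=[C:7](C)[C:2](=[CH2:5])F`, with the fluorine on C2 and the methyl group on C7, both on inner carbons of the chain, while C5 and C1 are its methylene ends. Every carbon-carbon connection of the diene is already present in the ring, and one molecule gives two.

That leaves the height of the saddle point between these two ends.

No structure was relaxed in a solvent: each number there rests on single points at the gas-phase geometries and is set against the gas phase; energies are electronic, at B3LYP-D3(BJ)/def2-SVP, the barrier counted from the minimum at the reactant end of the path; 0.5 kcal/mol or less counts as about the same.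

For this step the calculation finds a barrier of 20.0 kcal/mol in the gas phase.

Acetonitrile raises the barrier by 0.9 kcal/mol in the conductor-like model and raises it by 1.0 kcal/mol in SMD.

Toluene raises the barrier by 0.6 kcal/mol in the conductor-like model and raises it by 0.6 kcal/mol in SMD.

Acetonitrile and toluene leave the barrier about where the other does, 0.3 kcal/mol apart, both in the conductor-like model.

The charges are IAO charges.

The labelled atoms are the methylene carbons C1 and C5, the sulfur S3 between them, and the ring carbons C2 and C7; at them C5-S3 and C1-S3 break, C5-C2 and C7-C1 rise to a double bond, and C2-C7 drops to a single bond.

The labelled atoms bear 0.58 e less charge, whatever its sign, at the transition state than at the reactant end of the path.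

In every 100 steps computed alike whose labelled atoms bear over 0.10 e less charge, signs aside, at the transition state, acetonitrile in the conductor-like model lowers the barrier in 31, raises it in 33 and leaves it about the same in 36: this step belongs to the 33 with the higher barrier; in SMD acetonitrile raises this step's barrier. This step's gas-phase barrier is better taken from ωB97M-V/def2-TZVP, which on the same geometries gives 33.9 kcal/mol.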